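Let us start with what stands on the board. The first molecule, `CC(C)[C:7]#[N+:4][O-:1]`, is a linear chain of C7, N4 and O1, drawn with a positive charge on N4 and a negative one on O1, and C7 carries an isopropyl group. The second, `C/[CH:2]=[CH:9]/[N+](=O)[O-]`, is an alkene with a methyl group on C2 and a nitro group on C9. In the product `CC(C)[C:7]1=[N:4][O:1][C@H:9]([N+](=O)[O-])[C@H:2]1C` a ring of five atoms is drawn. Two bonds form: C7-C2 is a new bond, and O1-C9 closes the ring. The nitro group ends up on the carbon next to the ring oxygen, and the methyl group on the carbon next to C7.

What would one expect before any number? The forecaster reasoned that both new bonds are made in one transition state. It reasoned that the nitro group should make the climb easier than for a plain alkene, while the isopropyl and methyl groups were expected to push back somewhat at the carbon-carbon bond. For the reaction energy, the forecaster argued that pi bonds are exchanged for sigma bonds and that the charge separation of the dipole is relieved, so a strong release of energy was expected. It thought that the nitro group's lost conjugation with the alkene would take a bit of that away.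

Now we need a convention, and we say it once: what follows is electronic energy at ωB97M-V/def2-TZVP on geometries from B3LYP-D3(BJ)/def2-SVP in the gas phase wherever nothing else is named, with each barrier counted from the separated molecules. For this saddle point we write down a barrier in electronic energy above the separated molecules at ωB97M-V/def2-TZVP//B3LYP-D3(BJ)/def2-SVP in the gas phase that comes to 12.4 kcal/mol. On the height of the climb, the blind forecast of 12.0 kcal/mol for the barrier in electronic energy above the separated molecules at ωB97M-V/def2-TZVP//B3LYP-D3(BJ)/def2-SVP in the gas phase was 0.4 kcal/mol too low, which counts as a hit. The other side of the profile is a reaction energy of -49.0 kcal/mol in electronic energy between the separate, relaxed molecules of the two sides at ωB97M-V/def2-TZVP//B3LYP-D3(BJ)/def2-SVP in the gas phase. The blind forecast of -44.0 kcal/mol for the reaction energy in electronic energy between the separate, relaxed molecules of the two sides at ωB97M-V/def2-TZVP//B3LYP-D3(BJ)/def2-SVP in the gas phase was 5.0 kcal/mol too high.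

From where do we count? The two molecules can meet in a complex, and from that zero the same saddle point has a barrier in electronic energy above the complex of the two partners at ωB97M-V/def2-TZVP//B3LYP-D3(BJ)/def2-SVP in the gas phase that comes to 20.8 kcal/mol. At the level of the geometries, counted from the complex of the two partners the barrier in electronic energy at B3LYP-D3(BJ)/def2-SVP in the gas phase is 11.3 kcal/mol higher than counted from the separated molecules. One caution: in a basis of this size each partner borrows the other's basis functions once the two are close, which lowers the complex and the transition state by a few kcal/mol against the separated molecules (basis-set superposition).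

Next we keep the geometries and change the level: on the geometries optimised at B3LYP-D3(BJ)/def2-SVP, the saddle point's and those of the minima on both sides, the barrier in electronic energy above the separated molecules in the gas phase comes to 7.2 kcal/mol at B3LYP-D3(BJ)/def2-SVP, 10.7 kcal/mol at B3LYP-D3(BJ)/def2-TZVP, 11.1 kcal/mol at M06-2X/6-31G(d), 10.0 kcal/mol at PBE0-D3(BJ)/def2-TZVP and 12.4 kcal/mol at ωB97M-V/def2-TZVP. Against the geometry's own level, going from B3LYP-D3(BJ)/def2-SVP to B3LYP-D3(BJ)/def2-TZVP//B3LYP-D3(BJ)/def2-SVP, in electronic energy in the gas phase, raises the barrier, counted from the separated molecules, by 3.6 kcal/mol, and going from B3LYP-D3(BJ)/def2-SVP to PBE0-D3(BJ)/def2-TZVP//B3LYP-D3(BJ)/def2-SVP, in electronic energy in the gas phase, raises the barrier, counted from the separated molecules, by 2.8 kcal/mol. For the remaining functional, going from B3LYP-D3(BJ)/def2-SVP to M06-2X/6-31G(d)//B3LYP-D3(BJ)/def2-SVP, in electronic energy in the gas phase, raises the barrier, counted from the separated molecules, by 3.9 kcal/mol.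

The media come at the end. For acetonitrile, going from the gas phase to a conductor-like polarizable continuum model of acetonitrile at B3LYP-D3(BJ)/def2-SVP, in electronic energy, raises the barrier, counted from the separated molecules, by 1.6 kcal/mol, and going from the gas phase to the SMD (solvation model based on density) continuum model of acetonitrile at B3LYP-D3(BJ)/def2-SVP, in electronic energy, raises the barrier, counted from the separated molecules, by 1.5 kcal/mol. For toluene, going from the gas phase to a conductor-like polarizable continuum model of toluene at B3LYP-D3(BJ)/def2-SVP, in electronic energy, moves the barrier, counted from the separated molecules, by 0.9 kcal/mol, which counts as about the same, and going from the gas phase to the SMD (solvation model based on density) continuum model of toluene at B3LYP-D3(BJ)/def2-SVP, in electronic energy, raises the barrier, counted from the separated molecules, by 2.0 kcal/mol.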